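I put myself where the forecaster stood, with only the drawing in hand: `c1ccc(C)c(C)c1Nc1c[c:6](nc(S[C@H](c2ccccc2)C(=O)OCC)n1)[Cl:4].[n-:5]1cccc1>>N(c1cccc(C)c1C)c1c[c:6](nc(S[C@@H](C(=O)OCC)c2ccccc2)n1)-[n:5]1cccc1.[Cl-:4]`.

The drawing shows an attack of an anionic nucleophile on an aromatic carbon that carries a halogen.

The forecaster reasoned that the pyrrolide would be a fairly weak nucleophile because its charge is spread around its ring. It reasoned that the anilino group would donate electrons into the ring of the substrate. The sulfur substituent should do little to help. The forecaster judged that ring deactivated for these reasons.

I stop and note what the drawing gives. C6 carries the chlorine in the substrate. The ring of the substrate has six atoms, two of them nitrogen. The pyrrolide is a five-membered ring. Its charge is drawn on N5. C6-N5 forms. C6-Cl4 breaks.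

Back to the forecaster. The forecaster concluded that the addition of N5 to C6 would be the costly part. Chloride was thought to be a good leaving group. The forecaster pictured a transition state with C6-N5 substantially formed. It expected C6-Cl4 to be only moderately stretched.

Then the height of the barrier. The forecaster reasoned that the anion should be reactive in the gas phase. It also expected a strong contact between the anilino hydrogen and N5 to stabilise the two partners, and that contact would have to be given up before N5 could reach C6. The forecaster concluded that its barrier would have to balance these two effects.

Now I turn to the calculation.

Geometries and energies were computed with a neural network potential, OrbMol v2.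

Numbers mean gas-phase free energy (Grimme's treatment of low modes, 1 atm and 298 K), counted from the complex of both partners.

For the whole step I read a reaction energy of -43.1 kcal/mol, from start to end of the path, with the products still together as one complex. The climb comes out as a 9.0 kcal/mol barrier. The blind forecast of 16.0 kcal/mol for the barrier lay 7.0 kcal/mol too high. The start is one located arrangement of the partners, in one conformer, which need not be the lowest.

Now the two bonds, one at a time. Bond orders (Wiberg) and charges are those of GFN2-xTB.

I take the new bond. The product side has a C6-N5 distance of 1.41 Å at the product end. The saddle point has a C6-N5 distance of 2.11 Å in the transition structure. The forecast of 1.88 Å for C6-N5 ended up 0.23 Å too short. Its strength there I read as C6-N5 with a bond order of 0.33.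

Now the bond to chlorine. The saddle point carries C6-Cl4 with a bond order of 0.92. The reactant side has a C6-Cl4 distance of 1.73 Å at the path's start. The saddle point shows C6-Cl4 of length 1.76 Å at the transition state. The guess of 2.05 Å for C6-Cl4 proved 0.29 Å too long. The potential was built to copy ωB97M-V/def2-TZVPD. To match DFT on similar steps, the energy of the saddle point was lowered by three tenths of a kcal/mol.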